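In the step `COC[C@@H]1CCN(c2ncc3c(NC(=O)Nc4c[n:3]ccc4C(=O)NC(C)C)nn(C)c3n2)C1.[CH3:5][Cl:9]>>COC[C@@H]1CCN(c2ncc3c(NC(=O)Nc4c[n+:3]([CH3:5])ccc4C(=O)NC(C)C)nn(C)c3n2)C1.[Cl-:9]`, N3 is the ring nitrogen of a pyridine ring, and in the substrate it carries nothing beyond its two ring bonds. Both ring atoms bonded to N3 are carbons bearing hydrogen. One of these carbons adjoins the ring carbon that carries the urea nitrogen, and the ring carbon opposite N3 bears the isopropyl amide group. The other partner, the chloromethane, offers C5, which carries three hydrogens and Cl9 and no other group. The step drawn here, read from left to right, is a displacement of halide from an alkyl halide by the ring nitrogen of a pyridine-type heteroarene. Two bonds change: N3-C5 forms and C5-Cl9 breaks. The urea, the amide and the remainder of the substrate keep all their bonds. In the products, C5 is a methyl group on N3, N3 bears a formal positive charge, and Cl9 is a chloride ion.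

The structures leave several questions open. On which side of C5 does N3 stand, relative to Cl9? The optimised structure has an angle N3-C5-Cl9 of 179° at the transition state. How long are the two bonds at that saddle point? The calculation finds 1.88 Å for N3-C5 and 2.35 Å for C5-Cl9 at the transition state. For comparison, the two outer structures give C5-Cl9 at 1.79 Å at the reactant end of the path and N3-C5 at 1.48 Å at the product end of the path.

Bonding comes next, and here by bond order is meant the Wiberg bond order from GFN2-xTB, by charge the GFN2-xTB charge, on the potential's geometries. How much bonding do the two contacts carry? The saddle point shows a bond order of 0.44 for N3-C5 at the transition state and a bond order of 0.48 for C5-Cl9. Which partner gives electrons? In the calculation, the substrate has given up charge at the transition state, and the chloromethane has taken up charge at the transition state.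

How high is the step? For the energy, unless something else is named, barriers are counted from the complex of the two partners and given in free energy (low modes after Grimme, 1 atm), in the gas phase, from OrbMol v2. The neural network potential OrbMol v2 was trained to reproduce ωB97M-V/def2-TZVPD; only one starting conformer was followed. The computed step has a barrier of 37.0 kcal/mol.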